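Notes to self, cycloaddition of the small dipole onto the maleimide.

Start at the reactant end, with nothing changed yet. One partner is `[CH:6]#[N+:1][NH-:8]`: three heavy atoms in a row, C6, N1, N8, drawn with a triple bond between C6 and N1, a positive formal charge on N1 and a negative one on N8. The other partner is `COC(=O)CN1C(=O)[CH:2]=[CH:3]C1=O`: a five-membered imide ring whose nitrogen carries a methylene group and a methyl ester, and whose ring alkene is C2-C3, with a carbonyl group next to each alkene carbon. The product is `COC(=O)CN1C(=O)[C@@H:2]2[CH:6]=[N:1][NH:8][C@@H:3]2C1=O`.

Reading the drawn structures against each other: C6-C2 forms and N8-C3 forms. C6-N1 drops to a double bond, and C2-C3 drops to a single bond. The imide ring stays as it is, and a second five-membered ring is fused onto it across C2 and C3. At the saddle point the reacting atoms C6, N1, N8, C3 and C2 make a ring of five atoms.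

Questions to carry along the path. How long are the two new contacts at the start of the stretch in which the bonds change? Where on that stretch does the transition state lie, and how high is it? How many stages does the path have? At which point is each of the two new bonds half changed? What do the two contacts look like near the product end?

Conventions, so I do not mix things up later: charges are IAO charges and bond orders are Wiberg bond orders in the IAO basis. And for energies, what follows is electronic energy at B3LYP-D3(BJ)/def2-SVP in the gas phase wherever nothing else is named, with each barrier counted from the complex of the two partners.

Now the walk. The thing to look at near the start is the pair of contacts between the ends of the dipole and the alkene carbons: 2% into the stretch of the path in which the bonds change, the electronic energy at B3LYP-D3(BJ)/def2-SVP in the gas phase stands at 1.8 kcal/mol above the complex of the two partners; C6-C2 is 2.61 Å long (bond order 0.09), N8-C3 is 2.69 Å long (0.08).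

Next thing to locate is the top of the profile. According to the calculation, the transition state lies at 30% of the stretch of the path in which the bonds change, and judged by how far the bond changes have come, the transition state is early. The climb itself comes out as a 5.0 kcal/mol barrier in electronic energy above the complex of the two partners at B3LYP-D3(BJ)/def2-SVP in the gas phase. A single-point energy on the same geometry gives a 6.0 kcal/mol barrier in electronic energy above the complex of the two partners at ωB97M-V/def2-TZVP//B3LYP-D3(BJ)/def2-SVP in the gas phase.

How many stages? In the computed profile the path has a single stage.

Then the progress marks of the two new bonds, one entry each. For the carbon-carbon contact, C6-C2 is half changed at 45% of the stretch of the path in which the bonds change. For the nitrogen-carbon contact, N8-C3 is half changed at 56% of that stretch.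

Beyond those marks, look again at the same two distances and their bond orders, now on the product side of the top, and at where the energy stands relative to the starting complex: 73% into the stretch of the path in which the bonds change, the electronic energy at B3LYP-D3(BJ)/def2-SVP in the gas phase stands at 21.5 kcal/mol below the complex of the two partners; C6-C2 is 1.66 Å long (bond order 0.87), N8-C3 is 2.01 Å long (0.67).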